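The question is how high the barrier of the step `C/[N+:6]([O-:5])=[CH:8]/c1ccc(Cl)cc1.Br[C:2]#[CH:1]>>C[N:6]1[O:5][C:2](Br)=[CH:1][C@@H:8]1c1ccc(Cl)cc1` stands, and what that one figure depends on.

In `C/[N+:6]([O-:5])=[CH:8]/c1ccc(Cl)cc1` a methyl group sits on N6, O5 is bonded to N6 and bears the negative formal charge, and C8 carries one hydrogen and a chlorophenyl ring. In `Br[C:2]#[CH:1]` bromine sits on C2, and C1 bears a hydrogen. Two bonds form, C8-C1 and O5-C2, and C8-N6 drops to a single bond. The drawn product holds a ring of five atoms, with bromine on the ring carbon next to oxygen and the chlorophenyl ring on the carbon next to nitrogen.

As drawn, from left to right, this step is a 1,3-dipolar cycloaddition of a nitrone to an alkyne.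

The forecaster reasoned that two new sigma bonds would replace one pi bond of the alkyne and the pi system of the nitrone. The forecaster judged that an alkyne would react a little less readily than an alkene, in the mistaken belief that it would lose more conjugation, when in fact each simply gives up one pi bond. From the same bond count, one would expect the reaction to release a great deal of energy. The forecaster mistakenly reasoned that the alkene left in the ring would make that release somewhat smaller than for a saturated ring, whereas addition to an alkyne normally releases more energy than addition to an alkene.

To put numbers on this, energies are given in electronic energy at ωB97M-V/def2-TZVP//B3LYP-D3(BJ)/def2-SVP in the gas phase and a barrier is counted from the separated molecules, unless something else is named. The calculation gives a 14.5 kcal/mol barrier in electronic energy above the separated molecules at ωB97M-V/def2-TZVP//B3LYP-D3(BJ)/def2-SVP in the gas phase. The blind forecast of 18.0 kcal/mol for the barrier in electronic energy above the separated molecules at ωB97M-V/def2-TZVP//B3LYP-D3(BJ)/def2-SVP in the gas phase proved 3.5 kcal/mol too high.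

Zero-point energy enters next, with a 15.1 kcal/mol barrier in electronic energy with zero-point energy above the separated molecules at ωB97M-V/def2-TZVP//B3LYP-D3(BJ)/def2-SVP in the gas phase. At B3LYP-D3(BJ)/def2-SVP in the gas phase, electronic energy with zero-point energy in place of electronic energy moves the barrier, counted from the separated molecules, by 0.6 kcal/mol: the two values count as about the same. Enthalpy brings a 14.6 kcal/mol barrier in enthalpy above the separated molecules at ωB97M-V/def2-TZVP//B3LYP-D3(BJ)/def2-SVP in the gas phase. At B3LYP-D3(BJ)/def2-SVP in the gas phase, enthalpy in place of electronic energy moves the barrier, counted from the separated molecules, by 0.1 kcal/mol: the two values count as about the same. Free energy comes next, as a 26.3 kcal/mol barrier in free energy (harmonic, 1 atm) above the separated molecules at ωB97M-V/def2-TZVP//B3LYP-D3(BJ)/def2-SVP in the gas phase. At B3LYP-D3(BJ)/def2-SVP in the gas phase, free energy (harmonic, 1 atm) in place of electronic energy raises the barrier, counted from the separated molecules, by 11.8 kcal/mol. The treatment of low modes then yields a 27.0 kcal/mol barrier in free energy (low modes after Grimme, 1 atm) above the separated molecules at ωB97M-V/def2-TZVP//B3LYP-D3(BJ)/def2-SVP in the gas phase.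

The standard state of a free energy for dissolved molecules is a fixed molar concentration of each species, in place of a fixed gas pressure. On that footing the saddle point stands at a 24.4 kcal/mol barrier in free energy (harmonic, 1 M) above the separated molecules at ωB97M-V/def2-TZVP//B3LYP-D3(BJ)/def2-SVP in the gas phase. With both refinements in place, the computed value is a 25.1 kcal/mol barrier in free energy (low modes after Grimme, 1 M) above the separated molecules at ωB97M-V/def2-TZVP//B3LYP-D3(BJ)/def2-SVP in the gas phase.

The starting point of the count is a choice as well, since the two partners also form a complex at the reactant end of the path. The saddle point then shows an 18.2 kcal/mol barrier in electronic energy above the complex of the two partners at ωB97M-V/def2-TZVP//B3LYP-D3(BJ)/def2-SVP in the gas phase. The same zero, in molar free energy, brings a 21.9 kcal/mol barrier in free energy (harmonic, 1 M) above the complex of the two partners at ωB97M-V/def2-TZVP//B3LYP-D3(BJ)/def2-SVP in the gas phase.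

Now for where the step leads. The path ends with a reaction energy that comes to -47.2 kcal/mol in electronic energy between the minima at the two ends of the path at ωB97M-V/def2-TZVP//B3LYP-D3(BJ)/def2-SVP in the gas phase. The geometry level shows a reaction energy that comes to -41.7 kcal/mol in electronic energy between the minima at the two ends of the path at B3LYP-D3(BJ)/def2-SVP in the gas phase. The separated molecules show a reaction energy that comes to -50.6 kcal/mol in electronic energy between the separate, relaxed molecules of the two sides at ωB97M-V/def2-TZVP//B3LYP-D3(BJ)/def2-SVP in the gas phase. The blind forecast of -30.0 kcal/mol for the reaction energy in electronic energy between the separate, relaxed molecules of the two sides at ωB97M-V/def2-TZVP//B3LYP-D3(BJ)/def2-SVP in the gas phase proved 20.6 kcal/mol too high.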